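Let me start with what the forecaster had in front of it. It saw the two structures, the bonds that change, the level and the medium. It saw no number from the calculation. I take the same position and begin with the drawing. The step as drawn is `C[C:5]1(C)[CH:4]=[CH:3][C:8](C2OCCO2)=[CH:6][S:2]1>>C[C:5](C)=[CH:4]/[CH:3]=[C:8](/C1OCCO1)[CH:6]=[S:2]`.

As drawn, from left to right, this step is a six-electron ring opening of a 2H-thiopyran, in which the bond from sulfur to the saturated ring carbon breaks, to an open-chain thiocarbonyl compound with a cis middle double bond.

I count the ring: S2, C5, C4, C3, C8 and C6, six atoms. C5 is the saturated ring carbon and carries two methyl groups. C8 carries a dioxolane ring. One bond breaks, S2-C5. No bond forms. C4-C3 and C8-C6 drop to single bonds. S2-C6, C5-C4 and C3-C8 rise to double bonds. That is my map of the structures, and I commit to it.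

Now I follow the forecaster. It reasoned that the two methyl groups would weaken S2-C5, a tertiary bond. It expected the dioxolane on C8 to have little electronic influence. The forecaster judged that a carbon-sulfur double bond would be a weak pi bond. It expected the open form to lie well above the ring in electronic energy. It reasoned that an uphill step should give a transition state resembling the product. It expected S2-C5 to be stretched well past its normal length there. The forecaster concluded that the transition state should be late. It guessed one figure for the barrier and one for the S2-C5 length.

I stop there and open the calculation. What does the path look like? The path runs in one stage. The saddle point has a single imaginary frequency of 232i cm-1.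

Energy comes next: unless the sentence names something else, read every energy as electronic energy at ωB97M-V/def2-TZVP on geometries from B3LYP-D3(BJ)/def2-SVP in the gas phase and every barrier as measured from the minimum at the reactant end of the path. Between the ring and the open form the calculation places a reaction energy of 25.6 kcal/mol between the minima at the two ends of the path, in electronic energy at ωB97M-V/def2-TZVP//B3LYP-D3(BJ)/def2-SVP in the gas phase.

How high is the climb? The calculation arrives at a barrier that comes to 31.9 kcal/mol above the minimum at the reactant end of the path, in electronic energy at ωB97M-V/def2-TZVP//B3LYP-D3(BJ)/def2-SVP in the gas phase. The blind forecast of 30.0 kcal/mol for the barrier in electronic energy above the minimum at the reactant end of the path at ωB97M-V/def2-TZVP//B3LYP-D3(BJ)/def2-SVP in the gas phase turned out 1.9 kcal/mol too low, which counts as a hit.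

How far has the breaking bond stretched? The reactant has S2-C5 measuring 1.87 Å at the reactant end of the path, and the saddle point has S2-C5 measuring 2.69 Å at the transition state. The forecast of 2.45 Å for S2-C5 turned out 0.24 Å too short.

I turn to the electrons. The charges are IAO charges and the bond orders are of Wiberg's kind, in the IAO basis, at B3LYP-D3(BJ)/def2-SVP. The sulfur end has 0.17 e on S2 at the reactant end of the path and -0.08 e on S2 at the transition state. The carbon end has -0.01 e on C5 at the reactant end of the path and 0.13 e on C5 at the transition state.

Now the bonds at the saddle point, one by one. The breaking bond shows a bond order of 0.25 for S2-C5. Beside it stand a bond order of 1.57 for S2-C6, a bond order of 1.47 for C5-C4 and a bond order of 1.40 for C3-C8. The two drawn ring double bonds have a bond order of 1.37 for C4-C3 and a bond order of 1.34 for C8-C6. S2-C5 has made 77% of its change in bond order. The blind forecast that the transition state would be late holds: the saddle point is late.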